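`Clc1cccc(C[C:2]#[CH:7])c1.C[S:3][OH:8]`

Question: which bonds change in the step drawn here, and where does that step stand among the steps of its class?

A methylene group sits on C2 of the alkyne and links it to a benzene ring with a chlorine atom meta to that link; C7, the other alkyne carbon, carries one hydrogen; in the sulfenic acid, S3 carries a methyl group and O8, and O8 carries H8: `Clc1cccc(C[C:2]#[CH:7])c1.C[S:3][OH:8]>>C[S@@:3](/[CH:7]=[CH:2]/Cc1cccc(Cl)c1)=[O:8]`.

As drawn, from left to right, this step is a syn addition of a sulfenic acid to an alkyne over five centres, giving the vinyl sulfoxide.

The left side holds two separate molecules, the alkyne and the sulfenic acid, and the right side holds one, the vinyl sulfoxide. Two bonds are new on the product side: C2-H8 and C7-S3. One bond is gone: O8-H8. H8 passes from O8 to C2. C2-C7 is a triple bond in the alkyne and a double bond in the vinyl sulfoxide. The sulfur-oxygen bond is drawn single in the acid and double in the vinyl sulfoxide, where O8 carries no hydrogen. In the vinyl sulfoxide, S3 is bonded to three atoms, the methyl carbon, O8 and C7, and it is drawn as a stereocentre. C7 carries S3 and one hydrogen, and C2 carries the former H8 and the methylene group.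

All energies are electronic energies in the gas phase; a reaction energy is the difference between the separate, relaxed molecules of the two sides; both levels are run on one set of geometries, from B3LYP-D3(BJ)/def2-SVP. This step's reaction energy reads -27.5 kcal/mol at B3LYP-D3(BJ)/def2-SVP and -32.5 kcal/mol at ωB97M-V/def2-TZVP: a shift of -5.0 kcal/mol. Over 289 counted steps of this class, the median shift is -4.4 kcal/mol and eight of ten fall between -5.1 kcal/mol and -2.8 kcal/mol; this step is among those counted and lies inside that span. On a further step of the class, the class's rule gives that step's reaction energy at ωB97M-V/def2-TZVP as the one at B3LYP-D3(BJ)/def2-SVP less 4.4 kcal/mol; 1.6 kcal/mol is the margin, that span's farthest reach from its median; what the margin covers is the shift's spread among the counted steps, not the error of either level. Applied to this step, the rule turns -27.5 kcal/mol into -31.9 kcal/mol (less 4.4 kcal/mol); at ωB97M-V/def2-TZVP the calculation gives -32.5 kcal/mol; the two values lie 0.6 kcal/mol apart, inside the margin.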